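`C[SiH:6](C)[CH2:9][C:8](c1ccc([N+](=O)[O-])cc1)=[O:3]`

Silicon Si6 carries two methyl groups and one hydrogen, and it is bonded to the methylene carbon C9. Next to C9 stands the carbonyl carbon C8, which is double-bonded to O3 and bears a benzene ring with a nitro group in the para position. The silicon and the carbonyl oxygen are linked through C9 and C8. The reaction as drawn is `C[SiH:6](C)[CH2:9][C:8](c1ccc([N+](=O)[O-])cc1)=[O:3]>>C[SiH:6](C)[O:3][C:8](c1ccc([N+](=O)[O-])cc1)=[CH2:9]`.

The step drawn here, read from left to right, is a 1,3-shift of a silyl group from carbon to oxygen.

Reading the two sides against each other, Si6-O3 forms and Si6-C9 breaks. In the chain between them, C9-C8 rises to a double bond and C8-O3 drops to a single bond. The aryl ring and the two methyl groups stay as drawn.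

How high should the climb be? The forecaster pictured O3 attacking silicon as the Si6-C9 bond stretched. It reasoned that silicon would tolerate a pentacoordinate arrangement. It thought that a concerted path would be far cheaper than homolysis or ionization. The forecaster argued that the nitro group would make O3 less nucleophilic. It reasoned that the same group would make C8 more electrophilic and would stabilize negative charge building on the fragment. The forecaster judged that these effects would roughly cancel. It expected the hydrogen on Si6 to ease the approach slightly. The forecaster concluded that the barrier would be typical of this rearrangement.

How far down should the step lead? The forecaster reasoned that the gain of a silicon-oxygen bond would outweigh the loss of carbonyl pi bonding. It expected the aryl conjugation to stay partly intact in the product. It concluded that the step would run clearly downhill.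

Now the energies. Unless something else is named, an energy here is an electronic energy at ωB97M-V/def2-TZVP on geometries from B3LYP-D3(BJ)/def2-SVP in the gas phase, and a barrier is counted from the reactant at its lowest located minimum. For the saddle point, the calculation finds a 30.3 kcal/mol barrier in electronic energy above the reactant at its lowest located minimum at ωB97M-V/def2-TZVP//B3LYP-D3(BJ)/def2-SVP in the gas phase. The blind forecast of 27.0 kcal/mol for the barrier in electronic energy above the reactant at its lowest located minimum at ωB97M-V/def2-TZVP//B3LYP-D3(BJ)/def2-SVP in the gas phase lies 3.3 kcal/mol under the calculated value.

Where does the count begin? The path has a minimum of its own at the reactant end, and that is a starting point in its own right. Counting from there yields a 30.3 kcal/mol barrier in electronic energy above the minimum at the reactant end of the path at ωB97M-V/def2-TZVP//B3LYP-D3(BJ)/def2-SVP in the gas phase.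

What do other levels give on the same structures? With the saddle point and the minima on both sides kept as optimised at B3LYP-D3(BJ)/def2-SVP, the barrier in electronic energy above the reactant at its lowest located minimum in the gas phase comes to 33.8 kcal/mol at B3LYP-D3(BJ)/def2-SVP, 32.3 kcal/mol at B3LYP/6-31G(d), 32.2 kcal/mol at B3LYP-D3(BJ)/def2-TZVP, 35.6 kcal/mol at ωB97X-D/def2-SVP and 30.3 kcal/mol at ωB97M-V/def2-TZVP. Set against the geometry's own level, going from B3LYP-D3(BJ)/def2-SVP to B3LYP/6-31G(d)//B3LYP-D3(BJ)/def2-SVP, in electronic energy in the gas phase, lowers the barrier, counted from the reactant at its lowest located minimum, by 1.5 kcal/mol. In the same comparison, going from B3LYP-D3(BJ)/def2-SVP to B3LYP-D3(BJ)/def2-TZVP//B3LYP-D3(BJ)/def2-SVP, in electronic energy in the gas phase, lowers the barrier, counted from the reactant at its lowest located minimum, by 1.6 kcal/mol. The third comparison runs the other way: going from B3LYP-D3(BJ)/def2-SVP to ωB97X-D/def2-SVP//B3LYP-D3(BJ)/def2-SVP, in electronic energy in the gas phase, raises the barrier, counted from the reactant at its lowest located minimum, by 1.8 kcal/mol.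

Where does the step lead? The step ends with a reaction energy of -8.8 kcal/mol in electronic energy between the minima at the two ends of the path at ωB97M-V/def2-TZVP//B3LYP-D3(BJ)/def2-SVP in the gas phase. The geometry's own level gives a reaction energy of -6.9 kcal/mol in electronic energy between the minima at the two ends of the path at B3LYP-D3(BJ)/def2-SVP in the gas phase. The calculation also yields a reaction energy of -9.5 kcal/mol in electronic energy between the separate, relaxed molecules of the two sides at ωB97M-V/def2-TZVP//B3LYP-D3(BJ)/def2-SVP in the gas phase. The blind forecast of -14.0 kcal/mol for the reaction energy in electronic energy between the separate, relaxed molecules of the two sides at ωB97M-V/def2-TZVP//B3LYP-D3(BJ)/def2-SVP in the gas phase lies 4.5 kcal/mol under the calculated value.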